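Which groups sit on or next to the reacting atoms? The reaction, as drawn, is `O=[N+]([O-])c1cccc([C:3]([CH:7]=[C:10]=[O:4])=[O:8])c1.C[C:6]#[C:1]C>>C[c:6]1[o:8][c:3](-c2cccc([N+](=O)[O-])c2)[cH:7][c:10](=[O:4])[c:1]1C`. On the left stands a ketene whose C7 carries one hydrogen and is joined to C3, the carbon of a ketone group. C3 holds O8 as its carbonyl oxygen and bears a phenyl ring with a nitro group meta to C3. The ketene carbon C10 holds O4 and C7 and carries nothing else. Beside this molecule stands the alkyne, whose two carbons C6 and C1 each bear one methyl group and no hydrogen.

As drawn, from left to right, this step is a [4+2] cycloaddition of an alpha-oxoketene with an alkyne to a 4H-pyran-4-one.

Which atoms of each molecule meet? In the ketene molecule the chain O8, C3, C7, C10 has four atoms, and its two ends react. O8 is the end at the ketone group, C10 the end at the ketene group. The alkyne offers C6 and C1.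

Which bonds form? Two: O8-C6 forms, and C10-C1 forms. The oxygen O8 meets the alkyne carbon C6, and the ketene carbon C10 meets the alkyne carbon C1.

Which bonds break? None is lost outright; the others change in order. Along the chain, O8-C3 drops to a single bond, C3-C7 rises to a double bond and C7-C10 drops to a single bond. C6-C1, a triple bond on the left, is a double bond on the right.

What does the product carry? Its new ring holds six atoms: C6, O8, C3, C7, C10 and C1. C6 bears one methyl group and C1 the other, on neighbouring ring atoms. C3 bears the nitrophenyl ring, C7 keeps its one hydrogen, and C10 keeps O4 as a ketone oxygen.

Which groups flank the two new bonds? O8-C6 joins the ketone oxygen to a carbon bearing a methyl group, and C3 with its aryl ring lies next to O8. C10-C1 joins the carbon bearing O4 to a carbon bearing the other methyl group, and C7 with its hydrogen lies next to C10. The phenyl ring, the nitro group and the methyl groups hold none of the bonds that change.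

At B3LYP-D3(BJ)/def2-SVP in the gas phase: electronic energies, counted from the complex of the two partners; a bond's progress is the share made of its change in Wiberg bond order between the path's two ends. The step has a barrier of 20.8 kcal/mol and a reaction energy of -52.6 kcal/mol. The saddle point in numbers: O8-C6 2.41 Å (bond order 0.10) and C10-C1 1.85 Å (bond order 0.49). There the two forming bonds have come 28% of their way on the mean; in its class, 102 steps computed alike, the median is 24% and eight of ten lie between 15% and 27%: this step lies at the upper edge of that span, within a point of its end. Of these steps the half with a reaction energy of -58.8 kcal/mol or under has its saddle points at a median of 21%, the other half at 26%: in this class the bonds have come less far at the saddle points of the more downhill steps; this step is of the less downhill half. Its class beside two others computed alike, in the order of their median reaction energies; each gives that median and the median of how far the bonds have come at the saddle points: this step's class, 102 steps: -58.8 kcal/mol, 24%; a [4+2] cycloaddition of an alpha-oxoketene with a carbonyl compound to a 1,3-dioxin-4-one, 91 steps: -23.1 kcal/mol, 24%; a [2+2] cycloreversion of a beta-lactam to an alkene and an isocyanate, 35 steps: +13.6 kcal/mol, 66%. Over the steps of this step's class the bond in O8-C6's place is the further along at the saddle point in 0 of every 100, the one in C10-C1's place in 81; in 19 the two are level or no call can be made; in this step C10-C1 is the further along. In this step's class the bonds have come within 9 points of the class's median in eight of ten or more of the steps: so much to allow for on a next step of the class; less far the more downhill that next step is.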